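A: The forecaster's first thought on seeing the structures went to the ring of this step: `COC[C:8]1=[C:5](C)[O:1][C:6](=[O:4])[C:3]1=[O:7]>>COC[C:8]([C:5](C)=[O:1])=[C:3]=[O:7].[C-:6]#[O+:4]`.

B: What is the step, as drawn?

A: As drawn, from left to right, this step is a loss of carbon monoxide from a furan-2,3-dione to an alpha-oxoketene.

B: Walk me through the structures.

A: The five-membered ring runs O1, C6, C3, C8, C5 and back to O1. C6 bears O4, C3 bears O7, and C8 and C5 share the ring double bond. C8 carries the methoxymethyl group and C5 carries the methyl group. O1-C6 and C6-C3 break, and C6 leaves with O4.

B: Both bonds at C6 have to go. How did the forecaster rank them?

A: The forecaster reasoned that C6-C3 would be weak, since it joins two carbonyl carbons with no real conjugative gain. It expected that bond to be much further along at the transition state.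

B: And the ring carbon-oxygen bond?

A: The forecaster thought O1-C6 stronger, since O1 should offer ester-like delocalization into the C6 carbonyl. That bond should lag and be only moderately stretched at the transition state.

B: What did it make of the transition state as a whole?

A: The forecaster concluded that the transition state would be central overall, with the stronger bond only partly broken and the other broken for the greater part. It guessed a barrier as well, from the heating it expected the step to need.

B: Now the calculation. Start with the carbon-oxygen bond.

A: The calculation begins from an O1-C6 distance of 1.39 Å at the reactant end of the path, and next comes an O1-C6 distance of 2.09 Å at the transition state. The forecast of 1.75 Å for O1-C6 is 0.34 Å shorter than the calculated value.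

B: And the bond between the two carbonyl carbons?

A: Here the optimised structures have a C6-C3 distance of 1.56 Å at the reactant end of the path and a C6-C3 distance of 2.11 Å at the transition state. The forecast of 2.05 Å for C6-C3 is 0.06 Å shorter than the calculated value and counts as a hit.

B: Distances are one measure. How far has the bonding itself come?

A: By bond order is meant the Wiberg bond order in the IAO basis, by charge the IAO charge, at B3LYP-D3(BJ)/def2-SVP. Around C6 the saddle point carries a bond order of 0.24 for O1-C6 at the transition state and a bond order of 0.34 for C6-C3. O1-C6 has made 77% of its change in bond order, and C6-C3 has made 62% of its change in bond order. The forecast that C6-C3 would lead and O1-C6 would lag does not hold. The two breaking bonds have made 69% of their change in bond order on average. The blind forecast that the transition state would be central does not hold: this is a late transition state.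

B: What does the path look like from end to end?

A: The path runs in two stages through a single transition state, with no minimum between them. Along the path C6-C3 lags behind O1-C6.

B: And the bonds that only change their order?

A: Around the ring, the calculation has a bond order of 1.62 for O1-C5 at the transition state, a bond order of 1.44 for C3-C8 and a bond order of 1.16 for C8-C5. At the two carbonyl groups stand a bond order of 2.40 for C6-O4 and a bond order of 1.94 for C3-O7.

B: What happens to the charge on the departing carbon and on the ring oxygen?

A: For the carbon, the computed values pair C6 with a charge of 0.47 e at the reactant end of the path with C6 with a charge of 0.26 e at the transition state. For the oxygen, they pair O1 with a charge of -0.32 e at the reactant end of the path with O1 with a charge of -0.40 e at the transition state.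

B: That leaves the energies. What do the two sides of the step give?

A: Unless something else is named, an energy here is a free energy (low modes after Grimme, 1 M) at ωB97M-V/def2-TZVP on geometries from B3LYP-D3(BJ)/def2-SVP in the gas phase, and a barrier is counted from the reactant at its lowest located minimum. Between the two sides, the calculation has a 1.3 kcal/mol reaction energy in free energy (low modes after Grimme, 1 M) between the separate, relaxed molecules of the two sides at ωB97M-V/def2-TZVP//B3LYP-D3(BJ)/def2-SVP in the gas phase.

B: And how high is the barrier, across the functionals?

A: Keeping the structures of the saddle point and of the minima on both sides as B3LYP-D3(BJ)/def2-SVP gave them, the barrier in free energy (low modes after Grimme, 1 M) above the reactant at its lowest located minimum in the gas phase is 26.1 kcal/mol at B3LYP-D3(BJ)/def2-SVP, 25.1 kcal/mol at M06-2X/6-311+G(d,p), 27.0 kcal/mol at ωB97X-D/6-311+G(d,p), 27.7 kcal/mol at ωB97X-D/def2-TZVP and 25.6 kcal/mol at ωB97M-V/def2-TZVP. The blind forecast of 30.0 kcal/mol for the barrier in free energy (low modes after Grimme, 1 M) above the reactant at its lowest located minimum at ωB97M-V/def2-TZVP//B3LYP-D3(BJ)/def2-SVP in the gas phase lies 4.4 kcal/mol over the calculated value.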